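Which bonds have to be made and broken in `C[C:6](=O)[C@:9]1(C)[CH:8]=[CH:4][C:2](c2ccco2)=[CH:1]1>>C[C:6](=O)[C@H:8]1[C:9](C)=[CH:1][C:2](c2ccco2)=[CH:4]1`? C6-C8 has to form and C6-C9 has to break, and both belong to C6, the carbonyl carbon of the acetyl group.

As drawn, from left to right, this step is a [1,5]-sigmatropic shift of an acyl group around a cyclopentadiene ring.

What is the starting molecule? `C[C:6](=O)[C@:9]1(C)[CH:8]=[CH:4][C:2](c2ccco2)=[CH:1]1` is a cyclopentadiene with five carbons in its ring, in the order C9, C8, C4, C2, C1. C9 is the one saturated ring carbon. It is a stereocentre bearing the acetyl group and a methyl group, and it has ring bonds to C8 and to C1. The two ring double bonds are C8-C4 and C2-C1, linked through the single bond C4-C2.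

What sits on the other reacting atoms? C8, C4 and C1 each bear one hydrogen. C2 bears a furan ring, attached through the furan carbon next to its oxygen. C6 bears its oxygen and its methyl group on both sides of the arrow.

What happens to the ring bonds? C9-C1 rises to a double bond, and C4-C2 rises to a double bond. C8-C4 drops to a single bond, and C2-C1 drops to a single bond.

What is new in the product? In `C[C:6](=O)[C@@H:8]1[CH:4]=[C:2](c2ccco2)[CH:1]=[C:9]1C` the stereocentre stands at C8, the saturated ring carbon, which now bears the acetyl group and a hydrogen. C9 retains its methyl group as its one substituent outside the ring. The two ring double bonds are now linked through C2-C1.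

The geometries come from B3LYP-D3(BJ)/def2-SVP; the barriers, electronic energies in the gas phase, count from the reactant at its lowest located minimum. This step's barrier is 19.4 kcal/mol at B3LYP-D3(BJ)/def2-SVP and 22.3 kcal/mol at ωB97M-V/def2-TZVP: it moves by +2.9 kcal/mol. For that change the class's median is +2.2 kcal/mol over 136 steps computed alike; eight of ten lie between 0.0 kcal/mol and +3.3 kcal/mol; this step lies inside that span. In eight of ten or more of these steps the class's median, added to the barrier at B3LYP-D3(BJ)/def2-SVP, gave the barrier at ωB97M-V/def2-TZVP to within 2.2 kcal/mol: on a next step of the class computed alike allow for that much. On this step itself 19.4 kcal/mol with the median added gives 21.6 kcal/mol, 0.7 kcal/mol from the 22.3 kcal/mol at ωB97M-V/def2-TZVP: within that allowance; taken as it is, the barrier at B3LYP-D3(BJ)/def2-SVP misses that at ωB97M-V/def2-TZVP by 2.9 kcal/mol; this step is itself among the 136 steps counted.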